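Exam question: how high is the barrier of this step, and how far does that number differ from level to level for the same saddle point?

In `CO[CH:4]=[CH2:9].N#Cc1cccc([C:10](=[O:5])[O:3][OH:6])c1>>CO[C@H:4]1[CH2:9][O:6]1.N#Cc1cccc([C:10]([OH:5])=[O:3])c1`, the bonds to be made are C9-O6, C4-O6 and H6-O5, and the bonds to be broken are O6-H6 and O6-O3. As drawn, from left to right, this step is an epoxidation of an alkene by a peracid (the Prilezhaev reaction).

The drawing says what each atom does. O6 is the outer oxygen of the peroxy group and carries H6; O3 joins it to C10, and O5 is the carbonyl oxygen on C10. C4 bears the methoxy group, and C9 is the methylene end of the double bond. O6 bonds to both of these carbons, and H6 passes over to O5. C9-C4 drops to a single bond, O3-C10 rises to a double bond, and C10-O5 drops to a single bond. The product `CO[C@H]1CO1` has a three-membered ring, and the other product, `N#Cc1cccc(C(=O)O)c1`, is a carboxylic acid that keeps its cyano group.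

The saddle point and the minima on both sides were optimised at B3LYP-D3(BJ)/def2-SVP; every other level here is a single point on those geometries. What does each of the other levels do to the barrier? How high is the barrier at each level? And what is the reaction energy at each?

Unless something else is named, an energy here is an electronic energy at B3LYP-D3(BJ)/def2-SVP in the gas phase and a barrier is counted from the separated molecules.

Take the shifts, beginning with the two single points that differ in basis set alone. Going from B3LYP-D3(BJ)/def2-SVP to PBE0-D3(BJ)/def2-SVP//B3LYP-D3(BJ)/def2-SVP, in electronic energy in the gas phase, raises the barrier, counted from the separated molecules, by 3.8 kcal/mol. With the other basis set of this pair, going from B3LYP-D3(BJ)/def2-SVP to PBE0-D3(BJ)/def2-TZVP//B3LYP-D3(BJ)/def2-SVP, in electronic energy in the gas phase, raises the barrier, counted from the separated molecules, by 5.0 kcal/mol. The remaining three levels use that second basis set with other functionals. Here, going from B3LYP-D3(BJ)/def2-SVP to ωB97X-D/def2-TZVP//B3LYP-D3(BJ)/def2-SVP, in electronic energy in the gas phase, raises the barrier, counted from the separated molecules, by 11.0 kcal/mol. Next, going from B3LYP-D3(BJ)/def2-SVP to ωB97M-V/def2-TZVP//B3LYP-D3(BJ)/def2-SVP, in electronic energy in the gas phase, raises the barrier, counted from the separated molecules, by 11.6 kcal/mol. Finally, going from B3LYP-D3(BJ)/def2-SVP to M06-2X/def2-TZVP//B3LYP-D3(BJ)/def2-SVP, in electronic energy in the gas phase, raises the barrier, counted from the separated molecules, by 15.0 kcal/mol.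

Now the barriers themselves, in the same order, with the geometry's own level at the head. The reference is a barrier that comes to 7.3 kcal/mol above the separated molecules, in electronic energy at B3LYP-D3(BJ)/def2-SVP in the gas phase. The next single point yields a barrier that comes to 11.1 kcal/mol above the separated molecules, in electronic energy at PBE0-D3(BJ)/def2-SVP//B3LYP-D3(BJ)/def2-SVP in the gas phase. The one after it brings a barrier that comes to 12.3 kcal/mol above the separated molecules, in electronic energy at PBE0-D3(BJ)/def2-TZVP//B3LYP-D3(BJ)/def2-SVP in the gas phase. Then stands a barrier that comes to 18.3 kcal/mol above the separated molecules, in electronic energy at ωB97X-D/def2-TZVP//B3LYP-D3(BJ)/def2-SVP in the gas phase. Beside that comes a barrier that comes to 18.9 kcal/mol above the separated molecules, in electronic energy at ωB97M-V/def2-TZVP//B3LYP-D3(BJ)/def2-SVP in the gas phase. The series closes on a barrier that comes to 22.3 kcal/mol above the separated molecules, in electronic energy at M06-2X/def2-TZVP//B3LYP-D3(BJ)/def2-SVP in the gas phase.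

Now the reaction energies, in the same order. The step opens this series with a -48.5 kcal/mol reaction energy between the separate, relaxed molecules of the two sides, in electronic energy at B3LYP-D3(BJ)/def2-SVP in the gas phase. Next stands a -53.8 kcal/mol reaction energy between the separate, relaxed molecules of the two sides, in electronic energy at PBE0-D3(BJ)/def2-SVP//B3LYP-D3(BJ)/def2-SVP in the gas phase. The following single point yields a -51.3 kcal/mol reaction energy between the separate, relaxed molecules of the two sides, in electronic energy at PBE0-D3(BJ)/def2-TZVP//B3LYP-D3(BJ)/def2-SVP in the gas phase. Then comes a -51.4 kcal/mol reaction energy between the separate, relaxed molecules of the two sides, in electronic energy at ωB97X-D/def2-TZVP//B3LYP-D3(BJ)/def2-SVP in the gas phase. Beside that stands a -50.7 kcal/mol reaction energy between the separate, relaxed molecules of the two sides, in electronic energy at ωB97M-V/def2-TZVP//B3LYP-D3(BJ)/def2-SVP in the gas phase. The series closes on a -53.6 kcal/mol reaction energy between the separate, relaxed molecules of the two sides, in electronic energy at M06-2X/def2-TZVP//B3LYP-D3(BJ)/def2-SVP in the gas phase.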